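Two bonds have to be broken in `C[Si](C)(C)[C:3]1=[CH:5][CH2:7][S:9](=O)(=O)[C@H:1]1C>>C[Si](C)(C)/[C:3](=[CH:1]\C)[CH:5]=[CH2:7].O=[S:9]=O`: C1-S9 breaks and C7-S9 breaks. No bond forms between atoms that were unbonded in the reactant. What has to be made is two double bonds along the carbon chain: C1-C3 rises to a double bond and C5-C7 rises to a double bond, while C3-C5 drops to a single bond.

The reactant is a five-membered ring of four carbons and one sulfur, read round as C1, C3, C5, C7, S9 and back to C1. S9 carries two oxygen atoms, and both stay on it, leaving with S9 as sulfur dioxide. S9 starts out bonded to four atoms, two carbons and two oxygens, and ends bonded to the two oxygens alone. C3 carries the trimethylsilyl group and stands in the ring double bond to C5. C1 carries a methyl group and a hydrogen. C7 is a methylene group between C5 and S9. Each carbon that parts from sulfur is thus bonded to one end of the ring double bond: C1 to C3, and C7 to C5.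

One molecule goes in and two come out, and no formal charge is drawn on either side. No hydrogen moves from one atom to another. The open chain that remains runs C1, C3, C5, C7: a diene with the methyl group on C1, the trimethylsilyl group on C3, and a methylene end at C7, which keeps both its hydrogens. C1 starts as a stereocentre with four different neighbours and ends as an alkene carbon, and the product is drawn with a defined geometry about C1-C3. The timing of the two breaking bonds cannot be read off the drawing, and it stays open here. How high is the barrier to this loss of sulfur dioxide?

No structure was relaxed in a solvent: each number there rests on single points at the gas-phase geometries and is set against the gas phase; energies are electronic, at B3LYP-D3(BJ)/def2-SVP, the barrier counted from the minimum at the reactant end of the path; 0.5 kcal/mol or less counts as about the same. The calculation finds a barrier of 19.9 kcal/mol in the gas phase. In acetonitrile the conductor-like model raises the barrier by 1.9 kcal/mol and SMD raises it by 1.8 kcal/mol. In toluene the conductor-like model raises the barrier by 1.1 kcal/mol and SMD raises it by 1.0 kcal/mol. In the conductor-like model the barrier comes out 0.8 kcal/mol higher in acetonitrile than in toluene. By charge is meant the IAO charge. The labelled atoms are, as drawn, the ring atoms C1, C3, C5, C7 and S9, and at them C1-S9 and C7-S9 break, C1-C3 and C5-C7 rise to double bonds, and C3-C5 drops to a single bond. The labelled atoms bear 0.64 e less charge, whatever its sign, at the transition state than at the reactant end of the path. Take the 7,221 steps computed alike whose labelled atoms bear over 0.10 e less charge, signs aside, at the transition state: in every 100 of them acetonitrile in the conductor-like model lowers the barrier in 31, leaves it about the same in 37 and raises it in 32; this step is among the 32 with the higher barrier; in SMD acetonitrile raises this step's barrier. B3LYP-D3(BJ)/def2-SVP puts this step's gas-phase barrier too low: on the same geometries ωB97M-V/def2-TZVP gives 34.4 kcal/mol.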